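Which ring of atoms carries the change in `C/[CH:1]=[CH:5]\O.N[NH:3][CH3:2]>>C[CH:1]([C@@H:5](O)[NH:3]N)[CH3:2]`? At the saddle point the reacting atoms C1, C2, N3 and C5 form a ring of four atoms. In this step a carbon-carbon bond forms, a carbon-nitrogen bond forms, a carbon-nitrogen bond breaks and a carbon-carbon double bond becomes a single bond; the steps of its class, steps that start from two molecules, taken from a public data set and computed anew, all share this pattern of bonds between the same elements. In the steps of one class the same bonds change and the same ones share an atom; the members have at most 10 non-hydrogen atoms.

Which two molecules meet? The enol `C/[CH:1]=[CH:5]\O` has the double bond C5-C1. C5 bears the hydroxyl group and one hydrogen, and C1 bears a methyl group and one hydrogen. As drawn, these two groups stand on the same side of the double bond. The other molecule is methylhydrazine, `[CH3:2][NH:3]N`. Its inner nitrogen, N3, bears the methyl carbon C2, one hydrogen and the terminal amino group.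

Which bonds change between these atoms? C2-N3 breaks, and the methyl carbon C2 parts from the nitrogen. C2-C1 forms, and N3-C5 forms. C5-C1 drops to a single bond.

What is new in the product, `C[CH:1]([CH3:2])[C@@H:5](O)[NH:3]N`? It has the new bonds C2-C1 and N3-C5. C1 now bears two methyl groups, one hydrogen and C5. C5 now bears N3 beside its hydroxyl group and hydrogen, and it is a stereocentre as drawn. N3 now bears C5 in place of the methyl group.

Both barriers count from the separated molecules, at B3LYP-D3(BJ)/def2-SVP, with geometries and harmonic frequencies of that level, as ideal gases at 298.15 K and 1 atm each; in this class two molecules meet at the saddle point. Three terms lead from the electronic barrier to the free energy of activation: zero-point energy, thermal enthalpy, and minus the temperature times the entropy, each as a change. For this step the calculation gives 73.0 kcal/mol in electronic energy and 84.2 kcal/mol in free energy: its correction is +11.2 kcal/mol. +12.8 kcal/mol is the entropy term by itself: where two molecules moved and turned freely, one unit does so at the saddle point, and the rest has become vibration. Over 210 counted steps of the class: a median correction of +14.1 kcal/mol, +12.6 kcal/mol to +15.5 kcal/mol for four in five; this step's correction lies under that range. For a further step of the class: its electronic barrier plus 14.1 kcal/mol, margin 1.5 kcal/mol: enough in at least four of five counted steps. 73.0 kcal/mol plus 14.1 kcal/mol makes 87.1 kcal/mol; computed: 84.2 kcal/mol; the gap, 2.9 kcal/mol, lies outside the margin.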